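Start with the drawing and read off what sits on each atom of the ring. Here is the step, with the reacting atoms labelled: `COC(OC)[C:5]1=[C:2](Cl)[C:7](=O)[C:1](=[O:3])[N:8]1C>>COC(OC)/[C:5]([C:2](Cl)=[C:7]=O)=[N:8]\C.[C-:1]#[O+:3]`. The ring as drawn has five members. N8 carries a methyl group, and next to it C5 carries a carbon with two methoxy groups. C2 carries the chlorine. C7 and C1 each carry a carbonyl oxygen, and you can see that these two carbonyl carbons are bonded to each other. C1 also sits on N8.

Now, which bonds have to change? N8-C1 breaks and C1-C7 breaks. C1 leaves with O3 as carbon monoxide, and what stays behind is an open chain. In that chain N8-C5 rises to a double bond, C7-C2 rises to a double bond and C2-C5 drops to a single bond, while in the carbon monoxide C1-O3 rises to a triple bond. The step drawn here, read from left to right, is a loss of carbon monoxide from a pyrrole-2,3-dione to an imidoylketene.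

What would you expect from these structures alone? The forecaster reasoned that C1-C7 would be a weak link between two carbonyl carbons. The forecaster argued that N8-C1 would resist stretching as a stiff amide bond. The forecaster expected C1-C7 to lengthen first and N8-C1 to give way only after that. The forecaster concluded that two events separated in this way would give a path in two stages. The forecaster judged that the transition state would lie toward the product side. The forecaster thought that the stiff amide bond would add to the cost of the climb, and it guessed a barrier to match.

Now walk along the path with me. Here the level is B3LYP-D3(BJ)/def2-SVP in the gas phase, energies are told in electronic energy and a barrier is measured from the minimum at the reactant end of the path, save where something else is named. By bond order is meant the Wiberg bond order in the IAO basis. Keep your eye on N8-C1 and C1-C7, the two bonds on C1. 2% of the way along the stretch of the path in which the bonds change, the electronic energy at B3LYP-D3(BJ)/def2-SVP in the gas phase lies 9.1 kcal/mol above the minimum at the reactant end of the path; N8-C1 measures 1.41 Å (bond order 1.09), C1-C7 measures 1.73 Å (0.77).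

Where does the transition state lie? The transition state lies at 63% of the stretch of the path in which the bonds change. The blind forecast that the transition state would be late holds: early or late is judged here by the bond orders: on average the two breaking bonds have come 79% of their way at the transition state (early under 40%, late over 60%), which makes it late; the place on the way, in per cent of the stretch, is a second measure.

How high is that point? The calculation gives a 48.3 kcal/mol barrier at ωB97M-V/def2-TZVP//B3LYP-D3(BJ)/def2-SVP in the gas phase, in electronic energy, above the minimum at the reactant end of the path. The path itself has a 50.6 kcal/mol barrier at B3LYP-D3(BJ)/def2-SVP in the gas phase, in electronic energy, above the minimum at the reactant end of the path. The blind forecast of 33.0 kcal/mol for the barrier in electronic energy above the minimum at the reactant end of the path at B3LYP-D3(BJ)/def2-SVP in the gas phase came out 17.6 kcal/mol too low.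

Do N8-C1 and C1-C7 change together or one after the other? N8-C1 is half changed at 38% of the stretch of the path in which the bonds change, and C1-C7 is half changed at 40% of that stretch. The blind forecast that C1-C7 would change before N8-C1 along the path stays open: the calculation does not settle it.

And the shape of the path? The forecast that the path would run in two stages does not hold: the path runs in one stage.

Look at C1 and its bonds N8-C1 and C1-C7 once again. 99% of the way along the stretch of the path in which the bonds change, the electronic energy at B3LYP-D3(BJ)/def2-SVP in the gas phase lies 47.2 kcal/mol above the minimum at the reactant end of the path; N8-C1 measures 2.53 Å (bond order 0.11), C1-C7 measures 2.83 Å (0.03). From the point at 99% of that stretch the energy has 4.3 kcal/mol yet to fall to the minimum at the product end of the path. In the calculation the step has a reaction energy of 42.9 kcal/mol at B3LYP-D3(BJ)/def2-SVP in the gas phase, in electronic energy, between the minima at the two ends of the path. This step's reaction energy is better taken from ωB97M-V/def2-TZVP, which on the same geometries gives +34.7 kcal/mol.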